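`CC/[C:2]([CH+:7][CH:3]=[CH2:6])=[CH:9]\[c:4]1ccccc1`

A: Start with the substituents. C9 carries a phenyl ring through C9-C4 and one hydrogen, C6 is a methylene end, and C2, next door to C9, carries an ethyl group. The step as drawn is `CC/[C:2]([CH+:7][CH:3]=[CH2:6])=[CH:9]\[c:4]1ccccc1>>CC[C:2]1=[CH:7][CH+:3][CH2:6][C@@H:9]1[c:4]1ccccc1`.

B: Where does the positive charge stand?

A: The formal charge stands on C7 in the reactant, between C2 and C3, and on C3 in the product.

B: And which atoms join?

A: C6-C9 closes as the new bond. C2-C9 drops to a single bond, C6-C3 drops to a single bond, and C2-C7 rises to a double bond. The product holds a five-membered carbon ring beside the phenyl ring, and the ethyl group stands on a ring carbon. As drawn, from left to right, this step is a 4 pi electrocyclic ring closure of a pentadienyl cation.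

B: Two things are open. How high is the saddle point between these two ends of the path, and does that height stay one number when the energy method changes?

A: Begin with the reference number. What follows is electronic energy at ωB97M-V/def2-TZVP on geometries from B3LYP-D3(BJ)/def2-SVP in the gas phase wherever nothing else is named, with each barrier counted from the reactant at its lowest located minimum. The ring closure faces a 9.4 kcal/mol barrier in electronic energy above the reactant at its lowest located minimum at ωB97M-V/def2-TZVP//B3LYP-D3(BJ)/def2-SVP in the gas phase.

B: That is one number for one saddle point. What happens if the geometries stay and only the energy method is swapped?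

A: With the saddle point and the minima on both sides kept as optimised at B3LYP-D3(BJ)/def2-SVP, the barrier in electronic energy above the reactant at its lowest located minimum in the gas phase comes to 13.7 kcal/mol at B3LYP-D3(BJ)/def2-SVP, 10.5 kcal/mol at M06-2X/6-31G(d), 10.4 kcal/mol at PBE0-D3(BJ)/def2-SVP, 11.1 kcal/mol at ωB97X-D/def2-TZVP and 9.4 kcal/mol at ωB97M-V/def2-TZVP.

B: Each of those can be set against the geometry's own level. How large is each shift?

A: Take them singly. Set against B3LYP-D3(BJ)/def2-SVP, M06-2X/6-31G(d)//B3LYP-D3(BJ)/def2-SVP lowers the barrier, counted from the reactant at its lowest located minimum, by 3.2 kcal/mol, both in electronic energy in the gas phase.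

B: Next?

A: Set against B3LYP-D3(BJ)/def2-SVP, PBE0-D3(BJ)/def2-SVP//B3LYP-D3(BJ)/def2-SVP lowers the barrier, counted from the reactant at its lowest located minimum, by 3.3 kcal/mol, both in electronic energy in the gas phase.

B: And the remaining one?

A: Set against B3LYP-D3(BJ)/def2-SVP, ωB97X-D/def2-TZVP//B3LYP-D3(BJ)/def2-SVP lowers the barrier, counted from the reactant at its lowest located minimum, by 2.6 kcal/mol, both in electronic energy in the gas phase.

B: Where does the step lead, with the five-membered ring closed?

A: The ring closure shows a -13.2 kcal/mol reaction energy in electronic energy between the minima at the two ends of the path at B3LYP-D3(BJ)/def2-SVP in the gas phase. It shows a -21.0 kcal/mol reaction energy in electronic energy between the minima at the two ends of the path at ωB97M-V/def2-TZVP//B3LYP-D3(BJ)/def2-SVP in the gas phase.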